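`O=[C:8]=[CH:1]Br.FC(F)(F)[CH:2]=[O:3]>>O=[C:8]1[C@H:1](Br)[C@H:2](C(F)(F)F)[O:3]1`

`O=[C:8]=[CH:1]Br.C[CH:2]=[O:3]>>C[C@H:2]1[C@@H:1](Br)[C:8](=O)[O:3]1`

The pair shown is made of two reactions of a single class: from left to right as drawn, a [2+2] cycloaddition of a ketene with a carbonyl compound to a beta-lactone each time.

A single group separates the two reactions: C2 bears a trifluoromethyl group in the trifluoromethyl member and a methyl group in the methyl member. The left-hand side of each reaction holds two separate molecules. One is the ketene, identical in both members, in which C1 carries the bromine and is doubly bonded to the central carbon C8. The other is the carbonyl compound, in which C2 carries a hydrogen and the varied group and is doubly bonded to O3. The right-hand side holds one molecule, the beta-lactone, whose four-membered ring runs through C1, C2, O3 and C8. That ring has two bonds absent from the left-hand side: C1-C2 forms between the bromine-bearing ketene carbon and the carbonyl carbon, and C8-O3 forms between the central ketene carbon and the carbonyl oxygen. C1-C8 drops to a single bond, and C2-O3 drops to a single bond. The varied group sits directly on C2, an atom whose bonds change: on the left-hand side it is a substituent of the carbonyl carbon, and on the right-hand side a substituent of the ring carbon between C1 and O3.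

Lower means more negative or less positive, and a lower member is named only where the two differ by more than 1.0 kcal/mol; the four reaction energies are computed at B3LYP-D3(BJ)/def2-SVP for the gas phase; structures are not part of the comparison: reactants and products are those of B3LYP-D3(BJ)/def2-SVP, and so are the harmonic frequencies; a reaction energy is, for both members, the difference between the separate, relaxed molecules of the two sides, left-hand side subtracted from right-hand side; each free energy is that of ideal gases at 1 atm and 298.15 K; where two molecules become one, the free motion of two is traded for vibration in one, and the entropy so lost puts the reaction energy in free energy above the electronic one. The trifluoromethyl member's reaction energy in electronic energy amounts to -38.8 kcal/mol, the methyl member's to -36.1 kcal/mol, so that the trifluoromethyl member lies 2.7 kcal/mol lower. Taken in free energy, the reaction energy is -20.6 kcal/mol in the trifluoromethyl member's case and -17.9 kcal/mol in the methyl member's; the difference comes to 2.7 kcal/mol, and the lower value belongs to the trifluoromethyl member. On paper, the methyl member's reaction forwards and the trifluoromethyl member's backwards add up to an exchange, whose energy is the methyl member's reaction energy less the trifluoromethyl member's. Between electronic energy and free energy the shifts in reaction energy are +18.2 kcal/mol for the trifluoromethyl member, +18.2 kcal/mol for the methyl member; the difference is +2.7 kcal/mol both times: unchanged to the tenth. In this class, where 461 pairs of 357 reactions are counted, a pair's difference changes by a median of 0.3 kcal/mol, against 18.1 kcal/mol for a reaction energy alone, both as sizes; in eight pairs out of ten the change is 0.7 kcal/mol or less; for the 393 pairs that can be ranked in electronic energy, the ranking in free energy is the same in 378, reversed in none and too close to call in 15; this pair was itself counted. On a further pair from this class, estimate the difference in free energy by the one in electronic energy; eight times out of ten the two lie within 0.7 kcal/mol; of the 393 ranked pairs the ranking survives in 378; the 0.3 kcal/mol of a difference compares with 18.1 kcal/mol for a reaction energy on its own: at least double; what is measured is the change of the kind of energy, not the error of the harmonic treatment. The rule holds exactly here: the difference is the same to the tenth at both settings; the trifluoromethyl member stays the lower member, in electronic energy and in free energy.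

How often such an estimate holds was counted on some computed cases of the class; for further cases it may hold less often.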